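The reactant `CC1(C)[CH2:7]O[CH:5]=[N:8]1` is a five-membered ring that holds one oxygen and one nitrogen. C7 is a ring methylene carbon; it is bonded to the ring oxygen on one side and to the quaternary carbon with its two methyl groups on the other. That same quaternary carbon is bonded to N8, and N8 is joined by a double bond to C5, which in turn is bonded to the ring oxygen. H7 is a hydrogen on C7. In the product `CC1(C)[CH-][O+]=CN1` it stands on nitrogen. Written with labels, the step is `CC1(C)[N:8]=[CH:5]O[CH2:7]1>>CC1(C)[NH:8][CH:5]=[O+][CH-:7]1`. C7-H7 breaks and N8-H7 forms. C5-N8 drops to a single bond, the double bond is drawn from C5 to the ring oxygen, and the drawing leaves a formal negative charge on C7 beside a formal positive charge on oxygen. C7 and N8 are separated by one atom, so the reacting atoms close a ring of four atoms at the transition state.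

From the structures the forecaster reasoned that the hydrogen would have to bridge C7 and N8 at an angle that should deviate strongly from a straight line. It reasoned that the methyl groups could stabilise no charge at either reacting atom. The forecaster argued that a lone pair on C7 next to the oxygen lone pairs would be poorly stabilised, and that no outside base would help to remove a hydrogen of low acidity. On all this the forecaster expected a large barrier. The forecaster thought that the product would lie high above the reactant, so it expected a late transition state. The carbon-hydrogen bond should then change before the nitrogen-hydrogen bond. It also expected a single passage over one saddle in one stage.

The path is followed from the reactant end, and two conventions are needed for that. For the energies, barriers are counted from the minimum at the reactant end of the path; unless something else is named they are given in electronic energy, in the gas phase, at B3LYP-D3(BJ)/def2-SVP. For the bonds, charges are IAO charges and bond orders are Wiberg bond orders in the IAO basis.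

What matters near the start of the stretch is where H7 stands between its two partners. The calculation finds that at 9% of the stretch of the path in which the bonds change the electronic energy at B3LYP-D3(BJ)/def2-SVP in the gas phase is 43.1 kcal/mol above the minimum at the reactant end of the path, with N8-H7 at 1.79 Å (bond order 0.07), C7-H7 at 1.22 Å (0.86).

The next place to look is the middle of the stretch, where the same two distances and bond orders can be read again. There the calculation finds that at 50% of that stretch the energy is 81.2 kcal/mol, with N8-H7 at 1.24 Å (bond order 0.58), C7-H7 at 1.70 Å (0.33).

How do the two bonds to H7 share the stretch? C7-H7 is half changed at 41% of the stretch of the path in which the bonds change, and N8-H7 is half changed at 42% of that stretch. On the sequence: the blind forecast that C7-H7 would change before N8-H7 along the path does not hold: along the path C7-H7 and N8-H7 change together. On the course of the path: the forecast that the path would run in one stage holds: along the path the bonds change in one stage.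

Where does the saddle point lie? According to the calculation, the transition state comes at 47% of the stretch of the path in which the bonds change. On its position: the blind forecast that the transition state would be late does not hold: judged by how far the bond changes have come, the transition state is central.

How high is the climb? The calculation gives an 81.5 kcal/mol barrier in electronic energy above the minimum at the reactant end of the path at B3LYP-D3(BJ)/def2-SVP in the gas phase. On the same geometries it gives an 83.1 kcal/mol barrier in electronic energy above the minimum at the reactant end of the path at ωB97M-V/def2-TZVP//B3LYP-D3(BJ)/def2-SVP in the gas phase. On the height: the blind forecast of 65.0 kcal/mol for the barrier in electronic energy above the minimum at the reactant end of the path at B3LYP-D3(BJ)/def2-SVP in the gas phase came out 16.5 kcal/mol too low.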